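`O=c1o[cH:3][c:5](-c2ccccc2)[cH:6][cH:1]1.CC(=O)[C:4]#[CH:8]`

A phenyl group on C5, the ring oxygen on C3, the ring carbonyl carbon on C1 and an acetyl group on C4: these are the groups at the reacting atoms in the reaction as drawn, `O=c1o[cH:3][c:5](-c2ccccc2)[cH:6][cH:1]1.CC(=O)[C:4]#[CH:8]>>CC(=O)[C:4]1=[CH:8][C@H:3]2OC(=O)[C@@H:1]1[CH:6]=[C:5]2c1ccccc1`. The step drawn here, read from left to right, is a Diels-Alder reaction of a 2-pyrone with an alkyne.

The pyrone `O=c1[cH:1][cH:6][c:5](-c2ccccc2)[cH:3]o1` is a six-membered ring of five carbons and one oxygen, with a carbonyl group in the ring. Going round from the ring oxygen, the atoms run C3, C5, C6, C1 and back through the carbonyl carbon. C3, C6 and C1 each carry one hydrogen, and C5 carries the phenyl group. Written with localised bonds, the ring has double bonds at C5-C3 and C1-C6, with the single bond C6-C5 between them. C1 and C3 are the two ends of this stretch of four carbons.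

The other partner, `[CH:8]#[C:4]C(C)=O`, has four carbons: a methyl group, a ketone carbonyl and the triple bond C4-C8. C4 bears the acetyl group, and C8 is the terminal carbon with one hydrogen. The two ends of the triple bond are different, and the drawing pairs them in one way: C4 with C1, the carbon beside the ring carbonyl, and C8 with C3, the carbon beside the ring oxygen.

Two bonds form, C1-C4 and C3-C8. C4-C8 drops to a double bond. C1-C6 and C5-C3 each drop to a single bond, and C6-C5 rises to a double bond.

What is new in the product `CC(=O)[C:4]1=[CH:8][C@H:3]2OC(=O)[C@@H:1]1[CH:6]=[C:5]2c1ccccc1` is a six-membered carbon ring through C1, C4, C8, C3, C5 and C6, spanned by the ester link of the old ring. C1 and C3 are now bridgehead carbons, each with one hydrogen. C4 holds the acetyl group and C8 its hydrogen on one double bond, and C5 holds the phenyl group on the other.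

Both barriers are electronic energies in the gas phase, counted from the separated molecules, on geometries from B3LYP-D3(BJ)/def2-SVP. This step's barrier is 12.1 kcal/mol at B3LYP-D3(BJ)/def2-SVP and 15.2 kcal/mol at B3LYP-D3(BJ)/def2-TZVP: it moves by +3.1 kcal/mol. The 163 steps of its class computed alike show +3.7 kcal/mol in the median for that change, eight of ten between +2.9 kcal/mol and +4.6 kcal/mol: this step lies inside that span. Add the class's median to a barrier at B3LYP-D3(BJ)/def2-SVP: in eight of ten or more of these steps the sum lay within 0.9 kcal/mol of the barrier at B3LYP-D3(BJ)/def2-TZVP; on a next step of the class allow for as much. For this step the sum is 15.8 kcal/mol and the barrier at B3LYP-D3(BJ)/def2-TZVP 15.2 kcal/mol: 0.6 kcal/mol apart, within the allowance; taken as it is, the barrier at B3LYP-D3(BJ)/def2-SVP misses that at B3LYP-D3(BJ)/def2-TZVP by 3.1 kcal/mol; this step is one of the 163 steps counted.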